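`CC(=O)N1[CH2:5][CH:9]=[C:6](C(=O)C(F)(F)F)[CH2:8]1`

Start with the ring, five atoms as drawn. C5 and C8 are methylene carbons, and both are bonded to the ring nitrogen, which carries an acetyl group. C8 is also bonded to C6, and C6 bears the trifluoroacetyl group. C5 is also bonded to C9, and C9 and C6 share the ring double bond. H5 sits on C5, H8 on C8. The step as drawn: `CC(=O)N1[CH2:5][CH:9]=[C:6](C(=O)C(F)(F)F)[CH2:8]1>>CC(=O)n1[cH:5][cH:9][c:6](C(=O)C(F)(F)F)[cH:8]1.[H][H]`. The step drawn here, read from left to right, is a loss of dihydrogen from a five-membered ring (a 1,4-elimination across the ring).

Reading the two sides: H5-C5 breaks, C8-H8 breaks, and H5-H8 forms and leaves as a free molecule. The acetyl group stays on the nitrogen and the trifluoroacetyl group stays on C6. In the product ring as drawn, C5-C9 and C6-C8 gain double-bond character, and C9-C6 drops to a single bond.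

The saddle point and the minima on both sides were optimised at B3LYP-D3(BJ)/def2-SVP in the gas phase. Every other level here is a single point on those geometries. How high does the saddle point lie above the reactant? What is the reaction energy? And how far do those two numbers differ from level to level?

Here the level is B3LYP-D3(BJ)/def2-SVP in the gas phase, energies are told in electronic energy and a barrier is measured from the reactant at its lowest located minimum, save where something else is named. The calculation gives a barrier that comes to 57.0 kcal/mol in electronic energy above the reactant at its lowest located minimum at B3LYP-D3(BJ)/def2-SVP in the gas phase. For the two sides of the step it has a reaction energy that comes to 13.8 kcal/mol in electronic energy between the separate, relaxed molecules of the two sides at B3LYP-D3(BJ)/def2-SVP in the gas phase.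

Basis sets next: two levels keep the functional of the optimisation. What does B3LYP-D3(BJ)/6-31G(d) make of this saddle point? It gives a barrier that comes to 60.2 kcal/mol in electronic energy above the reactant at its lowest located minimum at B3LYP-D3(BJ)/6-31G(d)//B3LYP-D3(BJ)/def2-SVP in the gas phase. The two sides of the step come out with a reaction energy that comes to 14.9 kcal/mol in electronic energy between the separate, relaxed molecules of the two sides at B3LYP-D3(BJ)/6-31G(d)//B3LYP-D3(BJ)/def2-SVP in the gas phase. Put as a shift, with B3LYP-D3(BJ)/def2-SVP as the reference, B3LYP-D3(BJ)/6-31G(d)//B3LYP-D3(BJ)/def2-SVP gives a barrier, counted from the reactant at its lowest located minimum, that is 3.2 kcal/mol higher, in electronic energy in the gas phase.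

Then B3LYP-D3(BJ)/def2-TZVP. Here the step has a barrier that comes to 58.0 kcal/mol in electronic energy above the reactant at its lowest located minimum at B3LYP-D3(BJ)/def2-TZVP//B3LYP-D3(BJ)/def2-SVP in the gas phase. Its two sides are separated by a reaction energy that comes to 12.4 kcal/mol in electronic energy between the separate, relaxed molecules of the two sides at B3LYP-D3(BJ)/def2-TZVP//B3LYP-D3(BJ)/def2-SVP in the gas phase. As a shift, with B3LYP-D3(BJ)/def2-SVP as the reference, B3LYP-D3(BJ)/def2-TZVP//B3LYP-D3(BJ)/def2-SVP moves the barrier, counted from the reactant at its lowest located minimum, by no more than 1.0 kcal/mol, in electronic energy in the gas phase: the two values count as about the same.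

Two levels remain, and each changes functional and basis set at once. What does M06-2X/6-311+G(d,p) give? For the saddle point there is a barrier that comes to 61.4 kcal/mol in electronic energy above the reactant at its lowest located minimum at M06-2X/6-311+G(d,p)//B3LYP-D3(BJ)/def2-SVP in the gas phase. Between the two sides lies a reaction energy that comes to 14.5 kcal/mol in electronic energy between the separate, relaxed molecules of the two sides at M06-2X/6-311+G(d,p)//B3LYP-D3(BJ)/def2-SVP in the gas phase. As a shift, with B3LYP-D3(BJ)/def2-SVP as the reference, M06-2X/6-311+G(d,p)//B3LYP-D3(BJ)/def2-SVP gives a barrier, counted from the reactant at its lowest located minimum, that is 4.4 kcal/mol higher, in electronic energy in the gas phase.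

One more for these notes. The saddle point comes out with a barrier that comes to 61.5 kcal/mol in electronic energy above the reactant at its lowest located minimum at ωB97X-D/def2-TZVP//B3LYP-D3(BJ)/def2-SVP in the gas phase. The two sides come out with a reaction energy that comes to 16.1 kcal/mol in electronic energy between the separate, relaxed molecules of the two sides at ωB97X-D/def2-TZVP//B3LYP-D3(BJ)/def2-SVP in the gas phase. Put as a shift, with B3LYP-D3(BJ)/def2-SVP as the reference, ωB97X-D/def2-TZVP//B3LYP-D3(BJ)/def2-SVP gives a barrier, counted from the reactant at its lowest located minimum, that is 4.5 kcal/mol higher, in electronic energy in the gas phase.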